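`N[C:2](N)=[CH:8][CH:4]=O`

C2-H4 has to be made and C4-H4 has to be broken in this reaction: `N[C:2](N)=[CH:8][CH:4]=O>>N[CH:2](N)[CH:8]=[C:4]=O`. A carbon-hydrogen bond forms, a carbon-hydrogen bond breaks, a carbon-carbon single bond becomes a double bond and a carbon-carbon double bond becomes a single bond: this step and the other members of its class, steps that start from one molecule, taken from a public data set and computed anew, share this pattern of bonds. The sorting looks at the changing bonds and at which of them share an atom, at nothing beyond in the molecule; the members hold up to 8 non-hydrogen atoms.

What are you looking at? The reactant, `N[C:2](N)=[CH:8][CH:4]=O`, is an open chain of three carbons, C2, C8 and C4, with an aldehyde at one end. C4 is the aldehyde carbon: it carries a double bond to oxygen and the hydrogen H4. C8, in the middle, has one hydrogen of its own, a single bond to C4 and a double bond to C2. C2 carries two amino groups and no hydrogen. Both sides hold the same atoms: one molecule turns into an isomer of itself. Where does H4 go? Across the chain, from C4 to C2. C2-C8 drops to a single bond, and C4-C8 rises to a double bond. What is new in the product, `N[CH:2](N)[CH:8]=[C:4]=O`? It is a ketene: C4 now has double bonds to both C8 and oxygen and bears no hydrogen, while C2 bears the former H4 beside its two amino groups and C8. And at the saddle point? There the reacting atoms C2, C8, C4 and H4 form a ring of four atoms.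

Barriers from the minimum at the reactant end of the path, in electronic energy, in the gas phase, on geometries optimised at B3LYP-D3(BJ)/def2-SVP. From B3LYP-D3(BJ)/def2-SVP to ωB97M-V/def2-TZVP this step's barrier goes from 56.9 kcal/mol to 58.5 kcal/mol: by +1.6 kcal/mol. Eight of ten of the 194 steps of its class computed alike show a move between +1.6 kcal/mol and +4.5 kcal/mol, with a median of +2.6 kcal/mol: this step lies at the lower edge of that span. What to allow for on a next step of this class computed alike: 1.9 kcal/mol around the barrier at B3LYP-D3(BJ)/def2-SVP with the class's median added, as in eight of ten or more of these steps. If nothing is added, this step's barrier at B3LYP-D3(BJ)/def2-SVP is 1.6 kcal/mol off the one at ωB97M-V/def2-TZVP; the sum with the median, 59.5 kcal/mol, is 1.0 kcal/mol off, within the allowance. This step is itself among the 194 steps counted.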